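How high is the barrier of the step `C1CC1[C:8](C1CC1)=[S+:9][O-:6].FC(F)(F)[C:1]#[C:5]C(F)(F)F>>FC(F)(F)[C:1]1=[C:5](C(F)(F)F)[O:6][S:9][C:8]1(C1CC1)C1CC1` at each of four levels of theory?

Two bonds form, C8-C1 and O6-C5. C8-S9 drops to a single bond, and C1-C5 drops to a double bond. In the first reactant, C8 carries two cyclopropyl groups and is doubly bonded to S9, which bears O6; S9 has the formal positive charge and O6 the formal negative charge. In the second reactant, C1 and C5 share a triple bond, and each carries a trifluoromethyl group. In the product, O6, S9, C8, C1 and C5 make up a ring of five atoms. As drawn, from left to right, this step is a 1,3-dipolar cycloaddition of a sulfine (a thiocarbonyl oxide) to an alkyne.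

At the saddle point the reacting atoms form a ring of five atoms. This saddle point and the minima on both sides were optimised at B3LYP-D3(BJ)/def2-SVP, and every other level is a single point on those geometries. What barrier and reaction energy belong to each level, and what shift does each new level bring?

Barriers are counted from the separated molecules; unless something else is named they are given in electronic energy, in the gas phase, at B3LYP-D3(BJ)/def2-SVP. The calculation gives a barrier in electronic energy above the separated molecules at B3LYP-D3(BJ)/def2-SVP in the gas phase that comes to 3.2 kcal/mol. For the two sides of the step, the computed result is a reaction energy of -65.4 kcal/mol in electronic energy between the separate, relaxed molecules of the two sides at B3LYP-D3(BJ)/def2-SVP in the gas phase.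

Next is PBE0-D3(BJ)/def2-SVP, which keeps the basis set of the geometry's own level. On those same geometries it yields a barrier in electronic energy above the separated molecules at PBE0-D3(BJ)/def2-SVP//B3LYP-D3(BJ)/def2-SVP in the gas phase that comes to 3.2 kcal/mol. Its energy for the whole step is a reaction energy of -72.6 kcal/mol in electronic energy between the separate, relaxed molecules of the two sides at PBE0-D3(BJ)/def2-SVP//B3LYP-D3(BJ)/def2-SVP in the gas phase. Set against B3LYP-D3(BJ)/def2-SVP, PBE0-D3(BJ)/def2-SVP//B3LYP-D3(BJ)/def2-SVP moves the barrier, counted from the separated molecules, by 0.0 kcal/mol, which counts as about the same, both in electronic energy in the gas phase.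

Two levels remain, and each changes the basis set as well as the functional. The first of them, ωB97M-V/def2-TZVP, provides a barrier in electronic energy above the separated molecules at ωB97M-V/def2-TZVP//B3LYP-D3(BJ)/def2-SVP in the gas phase that comes to 13.0 kcal/mol. For the whole step, the energy on the same geometries comes to a reaction energy of -54.9 kcal/mol in electronic energy between the separate, relaxed molecules of the two sides at ωB97M-V/def2-TZVP//B3LYP-D3(BJ)/def2-SVP in the gas phase. Set against B3LYP-D3(BJ)/def2-SVP, ωB97M-V/def2-TZVP//B3LYP-D3(BJ)/def2-SVP raises the barrier, counted from the separated molecules, by 9.8 kcal/mol, both in electronic energy in the gas phase.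

The last level, ωB97X-D/def2-TZVP, provides a barrier in electronic energy above the separated molecules at ωB97X-D/def2-TZVP//B3LYP-D3(BJ)/def2-SVP in the gas phase that comes to 17.7 kcal/mol. For the whole step, the computed energy is a reaction energy of -49.0 kcal/mol in electronic energy between the separate, relaxed molecules of the two sides at ωB97X-D/def2-TZVP//B3LYP-D3(BJ)/def2-SVP in the gas phase. Set against B3LYP-D3(BJ)/def2-SVP, ωB97X-D/def2-TZVP//B3LYP-D3(BJ)/def2-SVP raises the barrier, counted from the separated molecules, by 14.4 kcal/mol, both in electronic energy in the gas phase.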